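`C[Se][C@@H:2]1[O:5][O:4][O:8][CH2:7]1`

A methylselenyl group and one hydrogen sit on C2, two hydrogens on C7, with O5 and O8 as the ring oxygens next to them: `C[Se][C@@H:2]1[O:5][O:4][O:8][CH2:7]1>>[O:8]=[CH2:7].C[Se]/[CH:2]=[O+:5]\[O-:4]`. As drawn, from left to right, this step is a cycloreversion of a primary ozonide to a carbonyl oxide and a carbonyl compound. The reactant is a five-membered ring, three oxygens in a row closed by two carbons. C2 is a stereocentre as drawn, bonded to selenium, O5, C7 and its hydrogen. C7 is a methylene carbon bonded to O8. Two bonds go: C2-C7 breaks, and O4-O8 breaks. The product side has two separate molecules. One is formaldehyde, made up of C7, O8 and the two hydrogens, and here O8-C7 rises to a double bond. The other is the carbonyl oxide, with the methylselenyl group on C2 and the chain C2, O5, O4. Here C2-O5 rises to a double bond, O5 bears a formal plus charge and O4 a formal minus charge. Reaction energies are differences between the separate, relaxed molecules of the two sides; all energies are electronic energies in the gas phase; the geometries come from B3LYP-D3(BJ)/def2-SVP and stay the same at both levels. At B3LYP/def2-SVP this step's reaction energy is -7.3 kcal/mol; at B3LYP-D3(BJ)/def2-SVP it is -3.3 kcal/mol, a shift of +4.0 kcal/mol. In this class, with 31 steps counted, shifts run from +3.4 kcal/mol to +5.3 kcal/mol in eight cases of ten, with a median of +4.4 kcal/mol; this step is among those counted and lies inside that span. As to a further step of the class, the reaction energy at B3LYP-D3(BJ)/def2-SVP is estimated as the one at B3LYP/def2-SVP plus 4.4 kcal/mol, with a margin of 1.0 kcal/mol (how far the span above reaches from its median); it is the shift's spread that the margin measures: how near either level comes to the true value is another matter. On this step: -7.3 kcal/mol plus 4.4 kcal/mol gives -2.9 kcal/mol; the calculation at B3LYP-D3(BJ)/def2-SVP has -3.3 kcal/mol, 0.4 kcal/mol away, inside the margin.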